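In the reactant `C[S@@:3](=[N:4]C(=O)C#N)[C:8](C)(C)[CH3:5]`, sulfur S3 bears a methyl group and a tert-butyl group attached through its central carbon C8, and it is drawn with a double link to nitrogen N4 and with a defined configuration. N4 bears a carbonyl group whose carbon holds a cyano group. The reaction as drawn is `C[S@@:3](=[N:4]C(=O)C#N)[C:8](C)(C)[CH3:5]>>C[S:3][NH:4]C(=O)C#N.C[C:8](C)=[CH2:5]`. The step drawn here, read from left to right, is a syn elimination of a sulfilimine over five centres, the nitrogen taking the beta hydrogen, giving an alkene and a sulfenamide. C8 has no hydrogen of its own. Its three methyl groups are alike as drawn, and of their nine hydrogens the one that moves is called H5, as it starts on the labelled methyl carbon C5. One molecule stands on the left and two on the right. The first product is the sulfenamide `C[S:3][NH:4]C(=O)C#N`, in which S3 has two substituents and is no stereocentre, and the link between sulfur and nitrogen is drawn single. N4 there bears the former H5 beside the carbonyl group. The second product is the alkene `C[C:8](C)=[CH2:5]`, built from C8, C5 and the other two methyl groups of the former tert-butyl group. H5-N4 forms. H5-C5 breaks. C8-S3 breaks, which parts the sulfur fragment from the carbon fragment. C5-C8 rises to a double bond, and C5 ends as a methylene end with two hydrogens. Both reaction energies are differences between the separate, relaxed molecules of the two sides, product side less reactant side; the class is one in which one molecule becomes two; the geometries, the harmonic frequencies and the energies all come from one level, B3LYP-D3(BJ)/def2-SVP in the gas phase; free energies are for ideal gases at 298.15 K, each species at 1 atm; the entropy term of a correction is minus that temperature times the change of entropy, so a loss of entropy gives it a plus sign. The correction of this step is -15.2 kcal/mol: its reaction energy is 1.3 kcal/mol in electronic energy and -13.9 kcal/mol in free energy. By itself the entropy term is -13.5 kcal/mol: each of the two products has translation and rotation of its own, where the one reactant had a single share; the remaining -1.7 kcal/mol of the correction comes from zero-point energy and thermal enthalpy. Taking every class together, over 8,900 computed steps in which one molecule becomes two, none larger than 27 non-hydrogen atoms, the median correction is -15.2 kcal/mol, four in five from -17.1 kcal/mol to -13.4 kcal/mol; for a step whose class is not counted, that gives the rule by the count of molecules: electronic reaction energy less 15.2 kcal/mol, margin 1.9 kcal/mol. The margin is too narrow for some kinds of splitting, though, which take off about 18 kcal/mol. Taken by itself, this class has 95 counted steps with a median correction of -13.7 kcal/mol, and -15.0 kcal/mol to -13.3 kcal/mol holds four in five; this step lies under that range. On a further step of the class the estimate of the reaction energy in free energy is its electronic reaction energy less 13.7 kcal/mol, with a margin of 1.3 kcal/mol, that range's farthest reach from its median, which covers at least four in five of the counted steps; what the margin covers is the correction's spread, not the error of a reaction energy. On this step the rule by the count of molecules gives -13.9 kcal/mol, which is the computed value to the tenth. With the class known, 1.3 kcal/mol less 13.7 kcal/mol comes to -12.4 kcal/mol, which leaves 1.5 kcal/mol to the computed -13.9 kcal/mol, outside the class's margin of 1.3 kcal/mol; here the rule by the count of molecules comes nearer.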